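Two partners, each with a group right beside its reacting end: `CCC(=O)c1cccc([C:2]#[N+:5][S-:9])c1.Cl[C:1]#[CH:4]>>CCC(=O)c1cccc(-[c:2]2[n:5][s:9][cH:4][c:1]2Cl)c1`. On the left stands a nitrile sulfide, a chain of carbon, nitrogen and sulfur. C2 is the chain's carbon, triple-bonded to N5; N5 carries a formal plus charge and S9, at the end of the chain, a formal minus charge. C2 has the benzene ring on it, so an aryl group sits directly on a reacting atom. That ring also bears a propanoyl ketone, meta to the ring carbon that holds C2. The ketone reads the same on both sides of the arrow, and none of its bonds change. The second partner is chloroacetylene. Its two alkyne carbons are C1 and C4, with chlorine on C1 and a single hydrogen on C4.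

Now put the two sides of the arrow next to each other. The ends of the chain reach the two alkyne carbons: C2 meets C1, and S9 meets C4. So two bonds form, and no bond breaks outright; the nitrogen and the sulfur stay joined. The product ring has five atoms: three carbons, one nitrogen and one sulfur. Walking round it from C2, one meets N5, S9, C4, C1 and then C2 again. This ring is an isothiazole. The groups land accordingly: the aryl group on C2, chlorine on C1 next door, and hydrogen on C4 beside the sulfur. The product carries no formal charges.

How high is the barrier to joining these ends?

Each number in a solvent rests on single points at the gas-phase geometries, in electronic energy at B3LYP-D3(BJ)/def2-SVP, and is set against the gas phase; the barrier is counted from the complex of the two partners; up to 0.5 kcal/mol counts as about the same. The calculation gives this step a barrier of 16.2 kcal/mol in the gas phase. In acetonitrile the conductor-like model raises the barrier by 0.4 kcal/mol and SMD raises it by 0.1 kcal/mol: both count as about the same as in the gas phase. In toluene the conductor-like model raises the barrier by 0.2 kcal/mol and SMD raises it by 0.1 kcal/mol: both count as about the same as in the gas phase. Acetonitrile and toluene leave the barrier about where the other does, 0.2 kcal/mol apart, both in the conductor-like model. Charges are IAO charges. As drawn, C2 is the carbon bearing the aryl ring, N5 and S9 are the nitrogen and sulfur of the chain, C1 is the alkyne carbon bearing chlorine and C4 is the alkyne carbon bearing hydrogen; C2-C1 and S9-C4 form, and the triple bonds C2-N5 and C1-C4 become ring bonds of the product. Signs aside, the labelled atoms bear about as much charge at the transition state as at the reactant end of the path. Of every 100 steps computed alike whose labelled atoms bear about as much charge, signs aside, at the transition state, acetonitrile in the conductor-like model lowers the barrier in 46, leaves it about the same in 36 and raises it in 18: this step is one of the 36 with about the same barrier; in SMD acetonitrile leaves this step's barrier about the same.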